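`c1cncc(/[CH:6]=[CH:4]/[O:7][CH2:9][CH:5]=[CH2:3])c1`

Six atoms carry all the change in this rearrangement, and at the saddle point they close up into a ring: C6, C4, O7, C9, C5 and C3, in a chair shape. The starting material is `c1cncc(/[CH:6]=[CH:4]/[O:7][CH2:9][CH:5]=[CH2:3])c1`, an allyl vinyl ether with a pyridine ring on C6. In the chain as drawn, C6 is double-bonded to C4, C4 is tied to O7, O7 to the methylene C9, C9 to C5, and C5 is double-bonded to the terminal C3.

To reach the product `c1cncc([C@@H:6]([CH2:3][CH:5]=[CH2:9])[CH:4]=[O:7])c1`, the two ends of that chain have to meet. C6-C3 forms. O7-C9 breaks. C4-O7 rises to a double bond, which gives the aldehyde. C9-C5 rises to a double bond, which gives the new terminal alkene. C6-C4 drops to a single bond. C5-C3 drops to a single bond. C6 ends up as a stereocentre that bears the pyridine ring, the allyl group and the aldehyde carbon.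

As a synthetic chemist I want to know one thing from the computation: how high is the hill between these two structures? And a second thing right behind it: how far does that number depend on the level chosen to evaluate it? One convention is needed before any energy appears: what follows is electronic energy at B3LYP-D3(BJ)/def2-SVP in the gas phase wherever nothing else is named, with each barrier counted from the reactant at its lowest located minimum. The saddle point and the minima on both sides were optimised at that level, and every other level named below is a single point on those geometries.

For the geometry's own level, the chair saddle point comes with a barrier of 27.3 kcal/mol in electronic energy above the reactant at its lowest located minimum at B3LYP-D3(BJ)/def2-SVP in the gas phase. The aldehyde side is reached with a reaction energy in electronic energy between the separate, relaxed molecules of the two sides at B3LYP-D3(BJ)/def2-SVP in the gas phase that comes to -12.8 kcal/mol.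

Now the other levels, one name at a time. What does the related level with the other basis set give? The answer is a barrier of 28.7 kcal/mol in electronic energy above the reactant at its lowest located minimum at B3LYP/6-31G(d)//B3LYP-D3(BJ)/def2-SVP in the gas phase. Set against the starting value, in electronic energy in the gas phase, the change from B3LYP-D3(BJ)/def2-SVP to B3LYP/6-31G(d)//B3LYP-D3(BJ)/def2-SVP raises the barrier, counted from the reactant at its lowest located minimum, by 1.4 kcal/mol. For the product side this level yields a reaction energy in electronic energy between the separate, relaxed molecules of the two sides at B3LYP/6-31G(d)//B3LYP-D3(BJ)/def2-SVP in the gas phase that comes to -10.9 kcal/mol.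

Next comes the range-separated pair. One of them returns a barrier of 34.0 kcal/mol in electronic energy above the reactant at its lowest located minimum at ωB97X-D/def2-SVP//B3LYP-D3(BJ)/def2-SVP in the gas phase. Here in electronic energy in the gas phase, the change from B3LYP-D3(BJ)/def2-SVP to ωB97X-D/def2-SVP//B3LYP-D3(BJ)/def2-SVP raises the barrier, counted from the reactant at its lowest located minimum, by 6.8 kcal/mol. Its companion figure for the whole step is a reaction energy in electronic energy between the separate, relaxed molecules of the two sides at ωB97X-D/def2-SVP//B3LYP-D3(BJ)/def2-SVP in the gas phase that comes to -15.7 kcal/mol.

The remaining level carries the triple-zeta basis set, and for the same chair saddle point it has a barrier of 32.0 kcal/mol in electronic energy above the reactant at its lowest located minimum at ωB97M-V/def2-TZVP//B3LYP-D3(BJ)/def2-SVP in the gas phase. The step as a whole has a reaction energy in electronic energy between the separate, relaxed molecules of the two sides at ωB97M-V/def2-TZVP//B3LYP-D3(BJ)/def2-SVP in the gas phase that comes to -15.7 kcal/mol. As for the distance from the level of the geometry, in electronic energy in the gas phase, the change from B3LYP-D3(BJ)/def2-SVP to ωB97M-V/def2-TZVP//B3LYP-D3(BJ)/def2-SVP raises the barrier, counted from the reactant at its lowest located minimum, by 4.8 kcal/mol.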